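Four bonds have to change in `CO[C@H:3]1[CH:5]=[C:1](Br)[C:6]1=O>>CO/[CH:3]=[CH:5]/[C:1](Br)=[C:6]=O`. C6-C3 breaks, C6-C1 rises to a double bond, C5-C3 rises to a double bond, and C1-C5 drops to a single bond. No atom finds a new partner in this step: the one connection lost is C6-C3, and the rest is a reshuffle of double bonds along the chain C3, C5, C1, C6.

The starting material `CO[C@H:3]1[CH:5]=[C:1](Br)[C:6]1=O` is a cyclobutenone, a four-membered ring made of four carbons. C3 is the ring carbon with the methoxy group and one hydrogen, and it is a stereocentre. C5 carries one hydrogen and C1 carries the bromine, and these two share the ring double bond. C6 is the carbonyl carbon, joined to C1 and to C3. Cut C6-C3 and the ring is open, so the four carbons become a chain with the methoxy group at one end and the carbonyl oxygen at the other.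

The product `CO/[CH:3]=[CH:5]/[C:1](Br)=[C:6]=O` is a ketene: C6 keeps its oxygen and carries double bonds on both sides, one to that oxygen and one to C1. C3 and C5 now form an enol ether with the methoxy group, and the drawn double bond has that group and C1 trans to each other. The stereocentre at C3 is gone in the product. No hydrogen and no substituent changes carbon: the bromine stays on C1, the methoxy group stays on C3. As drawn the step needs no reagent: one molecule goes in and one comes out. For anyone planning to use this ketene, the question is how high the barrier to opening the ring is.

Each number in a solvent rests on single points at the gas-phase geometries, in electronic energy at B3LYP-D3(BJ)/def2-SVP, and is set against the gas phase; the barrier is counted from the minimum at the reactant end of the path; up to 0.5 kcal/mol counts as about the same. The calculation gives the ring opening a barrier of 20.7 kcal/mol in the gas phase. In the conductor-like model acetonitrile raises the barrier by 0.6 kcal/mol and toluene raises it by 0.4 kcal/mol: the second counts as about the same as in the gas phase. In SMD acetonitrile raises the barrier by 1.1 kcal/mol and toluene raises it by 0.8 kcal/mol. For each solvent the two continuum models, the conductor-like one and SMD, give barriers within 0.5 kcal/mol of each other. By charge is meant the IAO charge. The labelled atoms are C1, the carbon with the bromine; C3, the carbon with the methoxy group; C5, the carbon between them; and C6, the carbonyl carbon; at these atoms C6-C3 breaks, C6-C1 and C5-C3 rise to double bonds, and C1-C5 drops to a single bond. The labelled atoms bear about as much charge, whatever its sign, at the transition state as at the reactant end of the path. Take 100 steps computed alike whose labelled atoms bear about as much charge, signs aside, at the transition state: acetonitrile in the conductor-like model lowers the barrier in 51 of them, leaves it about the same in 33 and raises it in 16; this step is among the 16 with the higher barrier; in SMD acetonitrile raises this step's barrier.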